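In `N#C[C:9]1=[CH:1][C@@H:2]2[CH:5]=[CH:7][C@@:4]1(Cl)[CH2:3][CH2:10]2>>N#C[c:9]1[c:4](Cl)[cH:7][cH:5][cH:2][cH:1]1.[CH2:10]=[CH2:3]` the two bonds that have to break are C4-C3 and C2-C10. As drawn, from left to right, this step is a retro-Diels-Alder loss of an alkene from a bicyclooctadiene to an arene. The reactant is a bridged bicycle: the bridgehead carbons C2 and C4 are linked by three two-carbon bridges, C1 with C9, C5 with C7, and C10 with C3. C1-C9 and C7-C5 are its two drawn double bonds, and C10-C3 is a single bond between two methylene carbons. At the bridgeheads, C4 carries chlorine and C2 carries a hydrogen atom. C9, the neighbour of C4, carries the cyano group, while C1, C5 and C7 carry one hydrogen atom each. The product side holds two molecules. One is ethene, made of C10 and C3, and there C10-C3 rises to a double bond. No bond on the product side joins atoms that were apart in the reactant. The other molecule is an arene bearing chlorine and a cyano group on neighbouring ring carbons, with a ring that runs through C9, C4, C7, C5, C2 and C1 and closes back onto C9. Drawn single in the reactant, C4-C7, C4-C9, C5-C2 and C2-C1 gain double-bond character in this ring. The geometries come from B3LYP-D3(BJ)/def2-SVP and stay the same at both levels; reaction energies are differences between the separate, relaxed molecules of the two sides; all energies are electronic energies in the gas phase. At B3LYP-D3(BJ)/def2-SVP this step's reaction energy is -0.5 kcal/mol; at B3LYP-D3(BJ)/def2-TZVP it is -6.6 kcal/mol: a shift of -6.1 kcal/mol. Over 174 counted steps of this class, the same change of level shifts the reaction energy by -6.1 kcal/mol in the median, by -6.5 kcal/mol to -5.8 kcal/mol in eight of ten; among those counted, this step lies inside that span. For a further step in this class, the reaction energy at B3LYP-D3(BJ)/def2-TZVP is estimated as the one at B3LYP-D3(BJ)/def2-SVP less 6.1 kcal/mol, give or take 0.4 kcal/mol, as far as that span reaches from the median; such a margin covers the move from one level to the other and says nothing of the error left at the second. On this step -0.5 kcal/mol less 6.1 kcal/mol gives -6.6 kcal/mol, which is the value computed at B3LYP-D3(BJ)/def2-TZVP to the tenth; the rule aside, 6.1 kcal/mol separates the value at B3LYP-D3(BJ)/def2-SVP from the value at B3LYP-D3(BJ)/def2-TZVP. B3LYP-D3(BJ)/def2-TZVP puts this step's reaction energy too low: on the same geometries ωB97M-V/def2-TZVP gives +3.5 kcal/mol. In electronic energy the step is therefore uphill, not downhill.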